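I start with the two partners as drawn. In `C[C:1](C)=[S+:8][O-:3]` the carbon C1 carries two methyl groups and is double-bonded to S8. S8 has the positive charge, and O3 next to it has the negative one. In `COC[C:6]#[CH:7]` the triple bond runs between C6 and C7. C6 carries a methoxymethyl group, and C7 carries a hydrogen. So the two ends of the triple bond are different. I write the whole step out: `C[C:1](C)=[S+:8][O-:3].COC[C:6]#[CH:7]>>COC[C:6]1=[CH:7][C:1](C)(C)[S:8][O:3]1`. As drawn, from left to right, this step is a 1,3-dipolar cycloaddition of a sulfine (a thiocarbonyl oxide) to an alkyne.

Now the bonds. C1-C7 is a new bond. O3-C6 is a new bond. So two bonds form, and C1, S8, O3, C6 and C7 close a ring of five atoms in the product. C1-S8 drops to a single bond. C7-C6 is drawn triple on the left and double on the right. At the saddle point the reacting atoms form a ring of five atoms.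

The saddle point and the minima on both sides were optimised at B3LYP-D3(BJ)/def2-SVP, in the gas phase. Every other level is a single point on those geometries. That leaves me three questions. How high is the barrier at the geometry's own level? What does each other level give for this same saddle point? And how far does each one stand from the geometry's own number?

I need an energy now, so I pin down my ground: the setting, unless another is named: electronic energy, B3LYP-D3(BJ)/def2-SVP, the gas phase, with a barrier measured from the separated molecules. The step has to cross a 12.0 kcal/mol barrier above the separated molecules, in electronic energy at B3LYP-D3(BJ)/def2-SVP in the gas phase. I take the single points one at a time. The first one returns a 19.7 kcal/mol barrier above the separated molecules, in electronic energy at B3LYP-D3(BJ)/def2-TZVP//B3LYP-D3(BJ)/def2-SVP in the gas phase. The second one brings an 18.5 kcal/mol barrier above the separated molecules, in electronic energy at PBE0-D3(BJ)/def2-TZVP//B3LYP-D3(BJ)/def2-SVP in the gas phase. The third one gives a 19.2 kcal/mol barrier above the separated molecules, in electronic energy at ωB97X-D/6-311+G(d,p)//B3LYP-D3(BJ)/def2-SVP in the gas phase.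

I turn to the two ends of the path, in the same order. The geometry's own level has a reaction energy that comes to -61.5 kcal/mol between the separate, relaxed molecules of the two sides, in electronic energy at B3LYP-D3(BJ)/def2-SVP in the gas phase. The first single point gives a reaction energy that comes to -42.8 kcal/mol between the separate, relaxed molecules of the two sides, in electronic energy at B3LYP-D3(BJ)/def2-TZVP//B3LYP-D3(BJ)/def2-SVP in the gas phase. The second one brings a reaction energy that comes to -51.1 kcal/mol between the separate, relaxed molecules of the two sides, in electronic energy at PBE0-D3(BJ)/def2-TZVP//B3LYP-D3(BJ)/def2-SVP in the gas phase. The third one returns a reaction energy that comes to -57.3 kcal/mol between the separate, relaxed molecules of the two sides, in electronic energy at ωB97X-D/6-311+G(d,p)//B3LYP-D3(BJ)/def2-SVP in the gas phase.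

That leaves my third question, and I go back to the barrier. I keep the same order of levels. Going from B3LYP-D3(BJ)/def2-SVP to B3LYP-D3(BJ)/def2-TZVP//B3LYP-D3(BJ)/def2-SVP, in electronic energy in the gas phase, raises the barrier, counted from the separated molecules, by 7.7 kcal/mol. Next, going from B3LYP-D3(BJ)/def2-SVP to PBE0-D3(BJ)/def2-TZVP//B3LYP-D3(BJ)/def2-SVP, in electronic energy in the gas phase, raises the barrier, counted from the separated molecules, by 6.5 kcal/mol. And then, going from B3LYP-D3(BJ)/def2-SVP to ωB97X-D/6-311+G(d,p)//B3LYP-D3(BJ)/def2-SVP, in electronic energy in the gas phase, raises the barrier, counted from the separated molecules, by 7.2 kcal/mol. Outside that comparison, ωB97M-V/def2-TZVP, which benchmarks usually find more accurate, gives this step a barrier of 21.7 kcal/mol and a reaction energy of -49.8 kcal/mol on the same geometries.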